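A student asks: when these two molecules join into a ring, which end of one bonds to which end of the other?

Begin with the drawings. In `[CH:5]#[N+:1][CH2-:7]` three heavy atoms stand in a row: C5 carries one hydrogen and a triple bond to N1, N1 bears the formal positive charge, and C7 is a methylene end with the formal negative charge. The other molecule is `CN(C)C(=O)[CH:4]=[CH2:6]`. Here C4 carries one hydrogen and the dimethylamide group, attached through its carbonyl carbon, while C6, at the other end of the double bond, carries two hydrogens. Each molecule thus offers two carbon ends, and those ends can pair in two ways.

Path 2 is drawn as `[CH:5]#[N+:1][CH2-:7].CN(C)C(=O)[CH:4]=[CH2:6]>>CN(C)C(=O)[C@H:4]1[CH:5]=[N:1][CH2:7][CH2:6]1`: C5-C4 forms and C7-C6 forms. The carbon bearing the dimethylamide group then sits directly beside C5, which keeps a double bond to N1. Path 1 is drawn as `[CH:5]#[N+:1][CH2-:7].CN(C)C(=O)[CH:4]=[CH2:6]>>CN(C)C(=O)[C@H:4]1[CH2:7][N:1]=[CH:5][CH2:6]1`: C5-C6 forms and C7-C4 forms. This gives `CN(C)C(=O)[C@@H:4]1[CH2:6][CH:5]=[N:1][CH2:7]1`, where the carbon bearing the dimethylamide group sits beside the methylene C7 instead. Each product as drawn holds a ring of five atoms, four carbons and one nitrogen. On both paths, the double bond between C4 and C6 drops to a single bond, and the triple bond between C5 and N1 drops to a double bond.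

So what is open? How high is the barrier on each path, and does the gap between them single one out? What differs between the two transition states?

For what comes next, the bond orders are of Wiberg's kind, in the IAO basis and the charges are IAO charges, at B3LYP-D3(BJ)/def2-SVP. How far have the new bonds come? Take the pair C5-C4 and C7-C6: the two forming bonds have made 24% of their change in bond order on average at the transition state of path 2. With the pair C5-C6 and C7-C4, the two forming bonds have made 22% of their change in bond order on average at the transition state of path 1. The transition state is early in both paths. Both transition states are s-cis: the oxygen of the carbonyl group on C4 stands on the same side of its bond to C4 as the double bond.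

Now the energies. Here the level is ωB97M-V/def2-TZVP//B3LYP-D3(BJ)/def2-SVP in the gas phase, energies are told in electronic energy and a barrier is measured from the separated molecules, save where something else is named. How high are the two barriers? The barrier in electronic energy above the separated molecules at ωB97M-V/def2-TZVP//B3LYP-D3(BJ)/def2-SVP in the gas phase on path 2, 1.5 kcal/mol, and that on path 1, 0.5 kcal/mol, are about the same. Set side by side, the barrier in electronic energy above the separated molecules at ωB97M-V/def2-TZVP//B3LYP-D3(BJ)/def2-SVP in the gas phase of path 1 and that of path 2 lie 1.0 kcal/mol apart, which counts as about the same. Path 1 and path 2 lie too close to name a winner.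

What, then, sets the two transition states apart? Take the balance between the two forming bonds. The synchronicity at the transition state of path 2, 0.83, is larger than that at the transition state of path 1, 0.75. Next, look at the two carbon ends of the three-atom molecule. The charge on C5 at the transition state of path 2, -0.12 e, is more negative than that at the transition state of path 1, -0.08 e, and the charge on C7 at the transition state of path 2, -0.21 e, is more positive than that at the transition state of path 1, -0.24 e.

How do the two products compare? The reaction energy in electronic energy between the separate, relaxed molecules of the two sides at ωB97M-V/def2-TZVP//B3LYP-D3(BJ)/def2-SVP in the gas phase on path 1, -77.9 kcal/mol, is lower than that on path 2, -76.7 kcal/mol.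

Two further barriers close the comparison, one for each pairing. Path 2 shows a barrier of -1.0 kcal/mol in electronic energy above the separated molecules at B3LYP-D3(BJ)/def2-SVP in the gas phase on path 2. Path 1 shows a barrier of -2.0 kcal/mol in electronic energy above the separated molecules at B3LYP-D3(BJ)/def2-SVP in the gas phase on path 1.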